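In the reactant `COc1cccc([C@@H:3]([CH:4]=[CH2:5])[O:8][C:7]#[N:9])c1` the carbon C3 carries three groups: the methoxy-substituted phenyl ring, the vinyl group made of C4 and C5, and the oxygen O8 of a cyanate group, in which O8 is joined to C7 and C7 is triply bonded to the terminal nitrogen N9. In the product `COc1cccc(/[CH:3]=[CH:4]/[CH2:5][N:9]=[C:7]=[O:8])c1` the heteroatom chain is attached at the other end of the three-carbon unit: N9 is bonded to the methylene carbon C5, and the chain is now drawn as an isocyanate. The bond N9-C5 forms, and the bond O8-C3 breaks. The remaining four changes are shifts of bond order along the two three-atom units. C3-C4 rises to a double bond, which now stands next to the aryl ring, and C4-C5 drops to a single bond. C7-O8 rises to a double bond, and N9-C7 drops to a double bond. The atoms C3, C4, C5, N9, C7 and O8 make up a ring of six atoms at the transition state.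

The drawn structures leave several things open. How far apart are N9 and C5 at the reactant end of the path? Where on the path does the transition state lie, and how high is it? Do the carbon-oxygen and the carbon-nitrogen bond change together or one after the other?

Two conventions are needed for the answers. For the energies, barriers are counted from the minimum at the reactant end of the path; unless something else is named they are given in electronic energy, in the gas phase, at B3LYP-D3(BJ)/def2-SVP. For the bonds, the bond orders are of Wiberg's kind, in the IAO basis.

The place to look at the start is the gap between the cyanate nitrogen and the vinyl terminus, beside the bond that holds O8 on the benzylic carbon: at 1% of the stretch of the path in which the bonds change the electronic energy at B3LYP-D3(BJ)/def2-SVP in the gas phase is 4.3 kcal/mol above the minimum at the reactant end of the path, with N9-C5 at 3.00 Å (bond order 0.01), O8-C3 at 1.55 Å (0.75).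

The next thing to look at is the top of the energy profile. In the calculation the transition state comes at 30% of the stretch of the path in which the bonds change. The climb to that point is a barrier in electronic energy above the minimum at the reactant end of the path at B3LYP-D3(BJ)/def2-SVP in the gas phase that comes to 9.3 kcal/mol. A single-point energy on the same geometries yields a barrier in electronic energy above the minimum at the reactant end of the path at ωB97M-V/def2-TZVP//B3LYP-D3(BJ)/def2-SVP in the gas phase that comes to 15.1 kcal/mol.

The question of sequence concerns the two bonds at the ends of the allyl unit, and along the path N9-C5 lags behind O8-C3.

What remains is the product end, where the contact of the nitrogen with C5 and the distance of O8 from C3 are again the quantities to read: at 100% of the stretch of the path in which the bonds change the electronic energy at B3LYP-D3(BJ)/def2-SVP in the gas phase is 20.1 kcal/mol below the minimum at the reactant end of the path, with N9-C5 at 1.52 Å (bond order 0.89), O8-C3 at 2.72 Å (0.01).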